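The bonds to make and break, with each reacting atom labelled: `C1CC[C:1]([CH3:8])([O:5][CH:9]=[O:3])C1>>C1CC[C:1](=[CH2:8])C1.[O:5]=[CH:9][OH:3]`. The step drawn here, read from left to right, is an ester pyrolysis (syn elimination of an acid from a carboxylic or carbonic ester). H8-O3 forms, while H8-C8 and C1-O5 break. Three further bonds change order as well: C8-C1 rises to a double bond, O5-C9 rises to a double bond and C9-O3 drops to a single bond. The reactant, `[CH3:8][C:1]1([O:5][CH:9]=[O:3])CCCC1`, is the formate ester of a tertiary alcohol built on a saturated five-membered carbocycle. C1 is the ring carbon that carries the ester oxygen O5 and the methyl carbon C8, and it has two ring methylene groups as its remaining neighbours and no hydrogen of its own. C8 has three hydrogens, and H8 is one of them; the other two stay where they are. O5 is the single-bonded oxygen of the ester group, joined to C1 and to C9. C9 is the formyl carbon: it bears one hydrogen, which appears in none of the bond changes, and a double bond to O3. O3 is the carbonyl oxygen and has no other neighbour in the reactant. The four remaining ring carbons appear in none of the bond changes either. At the saddle point the reacting atoms form a ring of six atoms: C1, C8, H8, O3, C9 and O5, in that order around the ring. One molecule gives two: `[CH2:8]=[C:1]1CCCC1`, with its new exocyclic double bond, and `[O:5]=[CH:9][OH:3]`, formic acid, whose hydroxyl group is O3 with the former H8 on it. The geometries come from B3LYP-D3(BJ)/def2-SVP; the barriers, electronic energies in the gas phase, count from the reactant at its lowest located minimum. This step's barrier reads 47.4 kcal/mol at M06-2X/def2-TZVP and 44.6 kcal/mol at ωB97M-V/def2-TZVP, a move by -2.8 kcal/mol. Among the 151 steps of its class computed alike the median move is -2.5 kcal/mol; between -2.8 kcal/mol and -1.5 kcal/mol lie eight of ten: this step lies at the lower edge of that span. In eight of ten or more of these steps the class's median, added to the barrier at M06-2X/def2-TZVP, gave the barrier at ωB97M-V/def2-TZVP to within 1.0 kcal/mol: on a next step of the class computed alike allow for that much. For this step too the sum came within the allowance: 44.9 kcal/mol, 0.3 kcal/mol from its barrier at ωB97M-V/def2-TZVP; without the median added the miss is 2.8 kcal/mol; this step is one of the 151 steps counted.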